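In `CC(=O)[N-:2][N+:4](C)=[CH2:5]` an acetyl group sits on N2, the nitrogen with the formal negative charge, and a methyl group sits on N4, the nitrogen with the formal positive charge. N4 is doubly bonded to C5, a methylene end with no further substituent, and singly bonded to N2, so N2, N4 and C5 make up a chain of three atoms with N2 and C5 as its ends. In `C1CC1[CH:7]=[CH2:6]` the double bond joins C6, a bare methylene end, to C7, which carries one hydrogen and a cyclopropyl group. That group is a three-membered ring attached at C7, and it appears intact in the product.

The two ends of the chain meet the two ends of the double bond, and the product shows which end goes to which: `CC(=O)[N:2]1[N:4](C)[CH2:5][CH2:6][C@@H:7]1C1CC1`. C5 is joined to C6, and N2 is joined to C7. The acetyl-bearing nitrogen therefore ends up bonded to the carbon with the cyclopropyl group, and the two methylene ends end up bonded to each other. The product holds a five-membered ring of N2, N4, C5, C6 and C7. Two bonds form in this step, C5-C6 and N2-C7. C5-N4 drops to a single bond, and so does C6-C7. The nitrogen-nitrogen bond stays in place, the acetyl group stays on N2 and the methyl group stays on N4, and neither nitrogen carries a formal charge as drawn in the product. C7 is now a stereocentre, bonded to N2, C6, the cyclopropyl group and a hydrogen. The calculation takes the step through a transition state of endo shape. How high is that saddle point?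

Energies are electronic, at B3LYP-D3(BJ)/def2-SVP; the barrier is counted from the complex of the two partners; each number in a solvent rests on single points at the gas-phase geometries and is set against the gas phase; 0.5 kcal/mol or less counts as about the same. For this step the calculation finds a barrier of 13.2 kcal/mol in the gas phase. With the conductor-like model, acetonitrile lowers the barrier by 0.2 kcal/mol; toluene lowers it by 0.1 kcal/mol: both count as about the same as in the gas phase. With SMD, acetonitrile lowers the barrier by 0.4 kcal/mol; toluene lowers it by 0.2 kcal/mol: both count as about the same as in the gas phase. The conductor-like model and SMD lie within 0.5 kcal/mol of each other in the barrier, for each solvent. By charge is meant the IAO charge. The labelled atoms are N2, N4 and C5 of the acetyl-bearing reactant and the alkene carbons C6 and C7; at them C5-C6 and N2-C7 form, while C5-N4 and C6-C7 each drop to a single bond. Signs aside, the labelled atoms bear 0.22 e less charge at the transition state than at the reactant end of the path. Of every 100 steps computed alike whose labelled atoms bear over 0.10 e less charge, signs aside, at the transition state, acetonitrile in the conductor-like model lowers the barrier in 31, leaves it about the same in 36 and raises it in 33: this step is one of the 36 with about the same barrier; in SMD acetonitrile leaves this step's barrier about the same.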